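Which bonds change in this step, and how high is its barrier?

Let us start with the drawing and read off the groups on the reacting atoms: `C[C:1](=[S:8])[O:7][c:9]1ccc(-c2ccccc2F)cc1>>C[C:1]([S:8][c:9]1ccc(-c2ccccc2F)cc1)=[O:7]`. The step drawn here, read from left to right, is a 1,3 shift of an aryl group from oxygen to sulfur in O-aryl thiono compounds.

Take the atoms one at a time. C1 carries a methyl group, a double bond to S8 and a single bond to O7. S8 has no other neighbour in the reactant: it is a terminal sulfur. O7 bridges C1 and C9. C9 is a carbon of a benzene ring, and its bonds go to O7 and to its two ring neighbours, each of which bears a hydrogen. On the ring carbon opposite C9 stands a second benzene ring, joined through a single carbon-carbon bond. That second ring has a fluorine atom on the carbon next to the link between the rings, and the fluorine is the only substituent it carries besides that link.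

Now to the bonds you asked about. C9-O7 breaks and C9-S8 forms. At the other end of the bridge, O7-C1 rises to a double bond and C1-S8 drops to a single bond. What is new in the product is the bonding around the two chalcogen atoms: O7 is a terminal carbonyl oxygen on C1, S8 bridges C1 and C9, and the ring carbon C9 bears sulfur where it bore oxygen.

Electronic energies in the gas phase, barriers from the reactant at its lowest located minimum; both levels on geometries from B3LYP-D3(BJ)/def2-SVP. This step's barrier is 42.1 kcal/mol at B3LYP/def2-SVP and 41.6 kcal/mol at B3LYP-D3(BJ)/def2-SVP: it moves by -0.5 kcal/mol. That move has a median of -0.2 kcal/mol in its class (253 steps computed alike) and runs from -0.5 kcal/mol to +0.3 kcal/mol in eight of ten: this step lies at the lower edge of that span. The class's median move is small, -0.2 kcal/mol, so it is the allowance that counts; take what B3LYP/def2-SVP gives for the barrier of a next step computed alike, add the class's median, and the result estimates the B3LYP-D3(BJ)/def2-SVP barrier within an allowance of 0.5 kcal/mol: the sum lay that near in eight of ten or more of the steps counted. Left as they are, this step's two barriers are 0.5 kcal/mol apart; the sum comes to 41.9 kcal/mol with the median, 0.3 kcal/mol away: within the allowance. This step is one of the 253 steps counted.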